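What is in this molecule, and which of its bonds are gone once the two products stand apart?

Start with the drawing and the groups that stand at the reacting atoms: `COC(=O)CC(C)(C)[c:6]1[n:5][s:1][c:8](=O)[o:4]1>>COC(=O)CC(C)(C)[C:6]#[N+:5][S-:1].O=[C:8]=[O:4]`.

The step drawn here, read from left to right, is a loss of carbon dioxide from a 1,3,4-oxathiazol-2-one to a nitrile sulfide.

On the left stands one molecule, built on a five-membered ring of C6, N5, S1, C8 and O4. C6 carries the side chain, attached through a carbon that bears two methyl groups; a methylene group links that carbon to a methyl ester group. C8 carries a carbonyl oxygen outside the ring, and within the ring it is bonded to S1 and O4.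

On the right stand two molecules. One is the nitrile sulfide, an open chain that runs from C6 through N5 to S1, with a positive formal charge on N5 and a negative one on S1. C6 has two partners there, the side chain's carbon and N5. The other molecule is carbon dioxide, made of C8, O4 and the former carbonyl oxygen.

Two bonds break, C6-O4 and S1-C8, and the ring is gone. No new bond joins two atoms that were apart on the left. C6-N5 is drawn as a triple bond on the right, and C8-O4 as a double bond.

The geometries come from B3LYP-D3(BJ)/def2-SVP and stay the same at both levels; the energies are electronic, in the gas phase; each reaction energy is taken between the separate, relaxed molecules of the two sides.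

For this step the calculation gives a reaction energy of 17.2 kcal/mol at B3LYP-D3(BJ)/def2-SVP and of 13.5 kcal/mol at B3LYP-D3(BJ)/def2-TZVP: the reaction energy shifts by -3.7 kcal/mol.

In this class, with 261 steps counted, shifts run from -3.2 kcal/mol to -2.2 kcal/mol in eight cases of ten, with a median of -2.9 kcal/mol; this step, one of those counted, lies under that span.

With a further step of this class in hand, its reaction energy at B3LYP-D3(BJ)/def2-SVP less 2.9 kcal/mol stands for the one at B3LYP-D3(BJ)/def2-TZVP, usually to within 0.7 kcal/mol, that span's farthest reach from its median; the margin is on the shift between the two levels alone, not on how accurate either level is.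

On this step: 17.2 kcal/mol less 2.9 kcal/mol gives 14.3 kcal/mol; the calculation at B3LYP-D3(BJ)/def2-TZVP has 13.5 kcal/mol; the difference, 0.8 kcal/mol, is outside the margin.

How often such an estimate holds was counted on some computed cases of the class; for further cases it may hold less often.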